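`c1ccc(/[CH:8]=[CH:1]\[CH2:5][N:4]=[N+:7]=[N-:9])cc1>>c1ccc([C@H:8]([N:9]=[N+:7]=[N-:4])[CH:1]=[CH2:5])cc1`

`CC(C)(C)/[CH:8]=[CH:1]\[CH2:5][N:4]=[N+:7]=[N-:9]>>CC(C)(C)[C@H:8]([CH:1]=[CH2:5])[N:9]=[N+:7]=[N-:4]`

The two reactions drawn here belong to one class: read from left to right, each is a [3,3]-sigmatropic shift of an allylic azide (Winstein rearrangement).

Only one thing differs between the two structures: the group bonded to C8 is a phenyl ring in the phenyl member and a tert-butyl group in the tert-butyl member. Everything else in the two drawings carries the same labels. Each reactant is an open-chain allylic azide. The allyl part runs C5, C1, C8: C5 is a methylene carbon, C1 and C8 each carry one hydrogen, and C1-C8 is the double bond. The azide chain N4, N7, N9 hangs from C5 through N4, with N9 as its free end. In both reactions the N9-C8 bond forms and the N4-C5 bond breaks. In the same step C1-C8 drops to a single bond and C5-C1 rises to a double bond. Note for later: the varied group stands directly on a reacting atom, C8, the carbon that gains the new nitrogen bond. No atom of the phenyl ring or the tert-butyl group takes part in a bond that forms or breaks. Each product is again an allylic azide, now with a terminal vinyl group, C1 and C5, on C8. Its azide is attached through N9, with N4 as the free end. C8 is a stereocentre in both products, one enantiomer as drawn.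

The two barriers have the same kind of zero: the reactant at its lowest located minimum; two barriers that lie 1.0 kcal/mol or less apart count as too close to call; the energies at both levels rest on the geometries optimised at B3LYP-D3(BJ)/def2-SVP; all barriers here are electronic energies in the gas phase.

For the phenyl member the barrier at B3LYP-D3(BJ)/def2-SVP is 25.7 kcal/mol, for the tert-butyl member it is 24.3 kcal/mol, a gap of 1.4 kcal/mol with the tert-butyl member as the lower.

At B3LYP-D3(BJ)/def2-TZVP the barrier is 23.4 kcal/mol for the phenyl member and 22.3 kcal/mol for the tert-butyl member; the tert-butyl member's is the lower by 1.1 kcal/mol.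

From B3LYP-D3(BJ)/def2-SVP to B3LYP-D3(BJ)/def2-TZVP the phenyl member's barrier moves by -2.3 kcal/mol and the tert-butyl member's by -2.0 kcal/mol; the gap, the tert-butyl member's barrier less the phenyl member's, goes from -1.4 kcal/mol to -1.1 kcal/mol: a move of 0.3 kcal/mol.

Over 106 counted pairs, made of 82 reactions of this class, the sizes of the moves have these medians: 2.3 kcal/mol for a barrier, 0.4 kcal/mol for a gap; for eight of ten gaps the move is 0.9 kcal/mol or less; 92 of the pairs have a gap that is called at B3LYP-D3(BJ)/def2-SVP: at B3LYP-D3(BJ)/def2-TZVP the order is kept in 86 of these, turned round in none and too close to call in 6; this pair is among those counted.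

When a further pair of the class is taken up, the gap at B3LYP-D3(BJ)/def2-SVP stands for the gap at B3LYP-D3(BJ)/def2-TZVP, give or take 0.9 kcal/mol in eight cases of ten; against a gap's 0.4 kcal/mol, a barrier's own median move is 2.3 kcal/mol: twice as much or more; these numbers leave aside how near either level comes to the truth.

Here the gap moves by 0.3 kcal/mol, which is within the allowance of 0.9 kcal/mol; the pair's order holds: the tert-butyl member has the lower barrier at B3LYP-D3(BJ)/def2-SVP and at B3LYP-D3(BJ)/def2-TZVP.

How often such an estimate holds was counted on some computed cases of the class; for further cases it may hold less often.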